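The question is how high the barrier of the step `C[CH2:6][OH:7].N#Cc1ccc(C[CH:1]=[O:9])cc1>>C[CH:6]=[O:7].N#Cc1ccc(C[CH2:1][OH:9])cc1` stands at each of three levels of theory.

On the left, C6 bears a methyl group, the hydroxyl group O7-H7, the hydrogen H6 and one further hydrogen. In the partner, C1 is a carbonyl carbon: it is double-bonded to O9, bears one hydrogen and is joined to a methylene group. That methylene group stands on a benzene ring, and the cyano group sits para to it on the same ring. On the right, the former H6 sits on C1 and the former H7 sits on O9, while C6 and O7 make up a new carbonyl group. Reading the two sides against each other, two bonds form, H6-C1 and H7-O9, and two break, H6-C6 and O7-H7. C6-O7 rises to a double bond, and C1-O9 drops to a single bond.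

The step drawn here, read from left to right, is an uncatalysed transfer of two hydrogens from an alcohol to a carbonyl group.

The saddle point and the minima on both sides were optimised at B3LYP-D3(BJ)/def2-SVP. The levels PBE0-D3(BJ)/def2-SVP and ωB97X-D/def2-SVP are single points on those structures. What does going from the geometry's own level to each of the other two do to the barrier? How high is the barrier at each level? And what energy lies between the two sides of the step?

Unless something else is named, an energy here is an electronic energy at B3LYP-D3(BJ)/def2-SVP in the gas phase and a barrier is counted from the separated molecules.

The shifts come first, in the order in which the two levels were named. With B3LYP-D3(BJ)/def2-SVP as the reference, PBE0-D3(BJ)/def2-SVP//B3LYP-D3(BJ)/def2-SVP gives a barrier, counted from the separated molecules, that is 2.2 kcal/mol lower, in electronic energy in the gas phase. The second of the two single-point levels comes next. With B3LYP-D3(BJ)/def2-SVP as the reference, ωB97X-D/def2-SVP//B3LYP-D3(BJ)/def2-SVP gives a barrier, counted from the separated molecules, that is 3.5 kcal/mol higher, in electronic energy in the gas phase.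

Now the barriers themselves, starting from the level of the geometry. One set of structures, the saddle point and the minima on both sides as optimised at B3LYP-D3(BJ)/def2-SVP, gives a barrier in electronic energy above the separated molecules in the gas phase of 18.8 kcal/mol at B3LYP-D3(BJ)/def2-SVP, 16.6 kcal/mol at PBE0-D3(BJ)/def2-SVP and 22.3 kcal/mol at ωB97X-D/def2-SVP.

The two sides of the step remain to be compared. The calculation puts the step at a reaction energy of -2.9 kcal/mol at B3LYP-D3(BJ)/def2-SVP in the gas phase, in electronic energy, between the separate, relaxed molecules of the two sides. The single points give a reaction energy of -3.0 kcal/mol at PBE0-D3(BJ)/def2-SVP//B3LYP-D3(BJ)/def2-SVP in the gas phase, in electronic energy, between the separate, relaxed molecules of the two sides and a reaction energy of -3.1 kcal/mol at ωB97X-D/def2-SVP//B3LYP-D3(BJ)/def2-SVP in the gas phase, in electronic energy, between the separate, relaxed molecules of the two sides.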